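How close can someone get to the barrier and the transition state of this reaction from the structures alone?

Let us begin with what the forecaster could see, and what it could not. It had the two structures, the bonds that change, the level and the medium. It had no number from the calculation, so everything it said came from reading the drawing. Here is that drawing: `Br[C:4]([CH:7]=[CH2:9])=[CH2:2].COC(=O)OC[CH:1]=[O:5]>>COC(=O)OC[C@H:1]1[CH2:9][CH:7]=[C:4](Br)[CH2:2][O:5]1`.

The step drawn here, read from left to right, is a hetero-Diels-Alder reaction of a diene with a heterodienophile.

Partner A is `[CH2:9]=[CH:7][C:4](=[CH2:2])Br`, which bears C2, C4, C7 and C9, and partner B is `COC(=O)OC[CH:1]=[O:5]`, which bears C1 and O5. Read the labels with care and you can follow the atoms across the arrow. C9-C1 and C2-O5 form, and the product holds a six-membered ring with O5 in it. C1-O5 drops to a single bond, C9-C7 and C4-C2 drop to single bonds, and C7-C4 rises to a double bond. The bromine stays on C4, and C1 keeps its side chain with the carbonate group.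

Now follow the forecaster through its three questions. First the barrier. The forecaster reasoned that the bromine would activate the diene only mildly. The aldehyde should also be a poor partner, since it would have no strong Lewis acid to help it. Both points should push the barrier above that of a carbon-carbon cycloaddition of simple butadiene.

Next the lengths of the two forming bonds. The forecaster pictured the aldehyde as polarised, with an electron-poor C1 and an electron-rich O5. The diene end C9 would act as the nucleophile and attack C1. That carbon-carbon bond should be well advanced at the transition state. The oxygen lone pairs should engage only once the carbon end had built up charge. C2-O5 should therefore stay much longer than C9-C1 at that point.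

Then the look of the transition state. The forecaster reasoned that one bond would be well on its way and the other barely begun. It concluded that the transition state should be central overall.

With those three answers on the table, let us turn to the calculation. The setting, unless another is named: electronic energy, ωB97M-V/def2-TZVP//B3LYP-D3(BJ)/def2-SVP, the gas phase, with a barrier measured from the separated molecules. The transition state computed for this step is the exo one.

Take first the energy spent on reshaping the two partners, and the energy won back when they meet. The 26.0 kcal/mol of electronic energy to distort partner A, the 16.5 kcal/mol of electronic energy to distort partner B and the electronic interaction energy of -23.5 kcal/mol between them add up to the barrier of 19.0 kcal/mol in electronic energy above the separated molecules at B3LYP-D3(BJ)/def2-SVP in the gas phase. Between the two partners, the electronic distortion energy of partner A at B3LYP-D3(BJ)/def2-SVP in the gas phase, 26.0 kcal/mol, is larger than that of partner B, 16.5 kcal/mol.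

Several methods can price the same climb, and the barrier in electronic energy above the separated molecules in the gas phase, always with the saddle point and the minima on both sides as optimised at B3LYP-D3(BJ)/def2-SVP, comes to 19.0 kcal/mol at B3LYP-D3(BJ)/def2-SVP, 26.0 kcal/mol at B3LYP/6-31G(d), 21.0 kcal/mol at M06-2X/6-31G(d), 27.1 kcal/mol at ωB97X-D/def2-TZVP and 26.0 kcal/mol at ωB97M-V/def2-TZVP. The blind forecast of 25.0 kcal/mol for the barrier in electronic energy above the separated molecules at ωB97M-V/def2-TZVP//B3LYP-D3(BJ)/def2-SVP in the gas phase came out 1.0 kcal/mol too low, which counts as a hit.

What lies beyond the saddle point? The path has a single stage, and it ends in a -29.4 kcal/mol reaction energy at ωB97M-V/def2-TZVP//B3LYP-D3(BJ)/def2-SVP in the gas phase, in electronic energy, between the separate, relaxed molecules of the two sides.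

Now look at the geometry, one new bond at a time. The carbon-carbon bond of the product end shows C9-C1 at 1.53 Å at the product end of the path, and the optimised saddle point has C9-C1 at 2.05 Å at the transition state. The forecast of 2.05 Å for C9-C1 came out exactly right, which counts as a hit.

The carbon-oxygen bond comes next, with C2-O5 at 1.42 Å at the product end of the path and, at the saddle point, C2-O5 at 2.02 Å at the transition state. The forecast of 2.62 Å for C2-O5 came out 0.60 Å too long.

Which orbitals face each other across the gap between the molecules? The orbital energies start with the HOMO of partner A at -6.8 eV at B3LYP-D3(BJ)/def2-SVP and the LUMO of partner A at -1.3 eV at B3LYP-D3(BJ)/def2-SVP. Beside them stand the HOMO of partner B at -7.4 eV at B3LYP-D3(BJ)/def2-SVP and the LUMO of partner B at -1.0 eV at B3LYP-D3(BJ)/def2-SVP. Of the two pairings, the gap from the HOMO of partner A to the LUMO of partner B at B3LYP-D3(BJ)/def2-SVP, 5.7 eV, is smaller than the gap from the HOMO of partner B to the LUMO of partner A at B3LYP-D3(BJ)/def2-SVP, 6.1 eV.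

Now for charges and bond orders, where the bond orders are of Wiberg's kind, in the IAO basis and the charges are IAO charges, at B3LYP-D3(BJ)/def2-SVP. Partner A has given up 0.20 e of charge at the transition state, and partner B has taken up 0.20 e of charge at the transition state.

The two new bonds at the saddle point show a bond order of 0.47 for C9-C1 at the transition state and a bond order of 0.37 for C2-O5. Inside partner A the calculation has a bond order of 1.40 for C7-C4, a bond order of 1.42 for C9-C7 and a bond order of 1.45 for C4-C2. The carbonyl of partner B shows a bond order of 1.44 for C1-O5.

How far has each new bond come? C9-C1 has made 48% of its change in bond order, and C2-O5 has made 38% of its change in bond order. That is more even progress than the forecaster expected when it pictured one bond as barely begun. The two forming bonds have made 43% of their change in bond order on average, with a synchronicity of 0.89 at the transition state. The blind forecast that the transition state would be central holds: the transition state is central.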